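Which bonds have to be made and broken in `CC[C:1]1=[CH:5][C@H:2]([SiH3:4])[CH:7]=[CH:3]1>>CC[C:1]1=[CH:3][C@@H:7]([SiH3:4])[CH:2]=[CH:5]1`? Si4-C7 has to be made, and Si4-C2 has to be broken. The step drawn here, read from left to right, is a [1,5]-sigmatropic shift of a silyl group around a cyclopentadiene ring.

What is the molecule on the left? Take `CC[C:1]1=[CH:5][C@H:2]([SiH3:4])[CH:7]=[CH:3]1` and walk round its ring, which holds five carbons: C1, C5, C2, C7, C3 and back to C1. Two ring bonds are double as drawn, C1-C5 and C7-C3. C2 is the one ring carbon with four single bonds, and it carries the silyl group, whose silicon is Si4, and one hydrogen.

Where does the silyl group go? It goes to C7, the ring neighbour of C2 on the side away from C5. C7 keeps its hydrogen and takes on Si4. And what becomes of the double bonds? Each of them moves one position round the ring. C1-C5 drops to a single bond, and C2-C5 rises to a double bond. C7-C3 drops to a single bond, and C3-C1 rises to a double bond.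

Now check the right side, `CC[C:1]1=[CH:3][C@@H:7]([SiH3:4])[CH:2]=[CH:5]1`. Its ring reads C1, C3, C7, C2, C5 and back to C1, with double bonds at C3-C1 and C2-C5, and C7 now carries the silyl group and one hydrogen. Do you see what you have? Swap the labels C2 with C7 and C5 with C3, and the product has the connectivity of the reactant, with the opposite stereo mark at the carbon that bears silicon. The product is the mirror image of the reactant.

What sits on or next to the atoms that react? Si4 carries three hydrogens. C2 and C7 each carry one hydrogen besides the silyl group's place, and their other ring neighbours, C5 and C3, carry one hydrogen each. The one carbon substituent is the ethyl group on C1. C1 is bonded to both C5 and C3, which puts the ethyl-bearing carbon two bonds from C2 and two bonds from C7.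

Counted from the minimum at the reactant end of the path, the energies are electronic, at B3LYP-D3(BJ)/def2-SVP in the gas phase; how far a bond has come is measured by the share made of its change in Wiberg bond order from end to end of the path. The step has a barrier of 14.6 kcal/mol and a reaction energy of 0.0 kcal/mol. The saddle point in numbers: Si4-C7 2.15 Å (bond order 0.43) and Si4-C2 2.15 Å (bond order 0.43). At the saddle point the two forming and breaking bonds have come 50% of their way on the mean; its class, 152 steps computed alike, has a median of 51%, with eight of ten from 49% to 54%: this step lies at the lower edge of that span, within a point of its end. Halved at the median of their reaction energies, +1.4 kcal/mol, these steps show a median of 50% at the saddle points of the half with the lower reaction energies and of 52% in the other half: in this class the bonds have come less far at the saddle points of the steps with the lower reaction energies; this step is of the half with the lower reaction energies. Three classes computed alike, in the order of their median reaction energies, each with that median and with the median of how far the bonds have come at its saddle points: 118 steps of the kind a 1,3-dipolar cycloaddition of a nitrile oxide to an alkyne: -76.2 kcal/mol, 18%; 32 steps of the kind a cycloreversion of a primary ozonide to a carbonyl oxide and a carbonyl compound: -10.1 kcal/mol, 54%; this step's own class, 152 steps: +1.4 kcal/mol, 51%. On a next step of this step's class allow for 3 points to either side of the class's median: eight of ten or more of its steps lie within that; less far the lower that next step's reaction energy.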